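`C/[N:4]=[N+:7](\C)[N-:9]C(=O)CC#N.FC(F)[C:2]#[CH:3]>>C[N:4]1[N:7](C)[N:9](C(=O)CC#N)[CH:3]=[C:2]1C(F)F`

`C/[N:4]=[N+:7](\C)[N-:9]C(=O)C(F)F.FC(F)[C:2]#[CH:3]>>C[N:4]1[N:7](C)[N:9](C(=O)C(F)F)[CH:3]=[C:2]1C(F)F`

Taken from left to right as drawn, the one reaction is a 1,3-dipolar cycloaddition of an azimine to an alkyne and so is the other.

Same in both members: the alkyne, with a difluoromethyl group on C2 and a hydrogen on C3, and the three-nitrogen unit N4, N7, N9, with one methyl group on N4 and one on N7. On the left-hand side of the cyanomethyl member and of the difluoromethyl member stand two molecules, the azimine and the alkyne. N4 is double-bonded to N7, N7 carries a positive formal charge, N9 carries a negative one, and N9 bears an acyl group. On the right-hand side stands one molecule, a five-membered ring running N4, N7, N9, C3, C2. Two new bonds: N4-C2 forms and N9-C3 forms. N4-N7 drops to a single bond. C2-C3, a triple bond on the left-hand side, is a double bond on the right-hand side. The formal charges on N7 and N9 are gone. The one changed group sits on the carbonyl carbon of the acyl group: a cyanomethyl group in the cyanomethyl member, a difluoromethyl group in the difluoromethyl member. Mind the name: the difluoromethyl member has two difluoromethyl groups, the one on C2 and the changed one. On both sides of each reaction the carbonyl carbon is bonded to N9 and stands between N9 and the changed group, which is further off, on no atom whose bonds change and next to none.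

One definition serves both members: right-hand side less left-hand side, taken between the separate, relaxed molecules of the two sides; the same structures, those optimised in the gas phase, are used in both media; the four reaction energies are electronic energies, computed at B3LYP-D3(BJ)/def2-SVP; lower means more negative or less positive, and a lower member is named only where the two differ by more than 1.0 kcal/mol.

In the gas phase the reaction energy of the cyanomethyl member is -67.1 kcal/mol and that of the difluoromethyl member -69.9 kcal/mol; the difluoromethyl member's reaction energy is the lower of the two, by 2.8 kcal/mol.

Taken in a conductor-like polarizable continuum model of toluene, the reaction energy is -63.7 kcal/mol in the cyanomethyl member's case and -65.0 kcal/mol in the difluoromethyl member's: the difluoromethyl member is lower in reaction energy by 1.3 kcal/mol.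

Subtracting the cyanomethyl member's reaction energy from the difluoromethyl member's gives the energy of a formal exchange: the difluoromethyl member's reaction forwards, the cyanomethyl member's backwards.

Putting the conductor-like model of toluene in place of the gas phase shifts the cyanomethyl member's reaction energy by +3.4 kcal/mol and the difluoromethyl member's by +4.9 kcal/mol; the difference between the two changes by 1.5 kcal/mol, from -2.8 kcal/mol to -1.3 kcal/mol.

In this class, where 570 pairs of 377 reactions are counted, the median shift of a reaction energy is 3.7 kcal/mol in size, the median change of a difference 0.8 kcal/mol; eight in ten differences change by 1.7 kcal/mol or less; for the 447 pairs that can be ranked in the gas phase, the ranking in the conductor-like model of toluene is the same in 423, reversed in none and too close to call in 24; this pair is part of that count.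

For a pair of the class that was not counted, carry the difference in the gas phase over unchanged; eight times out of ten the difference in the conductor-like model of toluene lies within 1.7 kcal/mol of that; the lower member stays the lower in 423 of 447 pairs that can be ranked; for a single reaction energy the median shift is 3.7 kcal/mol, two times the difference's 0.8 kcal/mol or more; agreement between the two settings is counted; the accuracy of the continuum model is a separate matter.

Held against that rule, this pair's difference changes by 1.5 kcal/mol, within the rule's 1.7 kcal/mol; the difluoromethyl member stays the lower member, in the gas phase and in the conductor-like model of toluene.

How often such an estimate holds was counted on some computed cases of the class; for further cases it may hold less often.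

The gas-phase reaction energies are better taken from ωB97M-V/def2-TZVP, which on the same geometries gives -64.8 kcal/mol for the cyanomethyl member and -65.7 kcal/mol for the difluoromethyl member. By those values the two reaction energies are too close to rank. In toluene, by the same solvent shifts as above, they become -61.4 kcal/mol for the cyanomethyl member and -60.8 kcal/mol for the difluoromethyl member, so there the two reaction energies are too close to rank.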